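Groups before anything else. The step as drawn: `FC(F)[C:8](/[CH:2]=[CH:9]/COC[CH:5]=[CH2:6])=[CH2:1]>>FC(F)[C:8]1=[CH:2][C@H:9]2COC[C@@H:5]2[CH2:6][CH2:1]1`. A difluoromethyl group sits on C8, the inner diene carbon next to the methylene end C1. C2 and C9 carry one hydrogen each. C9 also holds the tether: a methylene group, an oxygen, another methylene group, then C5 of the vinyl group, whose methylene end is C6.

The step drawn here, read from left to right, is an intramolecular Diels-Alder reaction.

C9-C5 forms and C1-C6 forms, in the same step. C2-C8 rises to a double bond, while C9-C2, C8-C1 and C5-C6 each drop to a single bond. The drawn product has a six-membered carbon ring, made of C1, C8, C2, C9, C5 and C6, fused at C9-C5 to a five-membered ring holding the oxygen.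

The saddle point and the minima on both sides were optimised at B3LYP-D3(BJ)/def2-SVP. At the saddle point the two rings meet at a reacting carbon-carbon bond, and the ring fusion is trans. Every other level here is a single point on those geometries. So, for later: what does a change of level do to the barrier? How high is the barrier at each level? What energy separates the two ends of the step?

The setting, unless another is named: electronic energy, B3LYP-D3(BJ)/def2-SVP, the gas phase, with a barrier measured from the reactant at its lowest located minimum.

Shifts come ahead of the barriers. One single point keeps the basis set of the geometry's own level. With the basis set kept, set against B3LYP-D3(BJ)/def2-SVP, PBE0-D3(BJ)/def2-SVP//B3LYP-D3(BJ)/def2-SVP lowers the barrier, counted from the reactant at its lowest located minimum, by 2.1 kcal/mol; both barriers are in electronic energy in the gas phase. The other single point changes functional and basis set alike. With those two changed, set against B3LYP-D3(BJ)/def2-SVP, ωB97M-V/def2-TZVP//B3LYP-D3(BJ)/def2-SVP raises the barrier, counted from the reactant at its lowest located minimum, by 4.1 kcal/mol; both barriers are in electronic energy in the gas phase.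

Now the barriers themselves. For this step, one set of structures, the saddle point and the minima on both sides as optimised at B3LYP-D3(BJ)/def2-SVP, gives a barrier in electronic energy above the reactant at its lowest located minimum in the gas phase of 21.4 kcal/mol at B3LYP-D3(BJ)/def2-SVP, 19.3 kcal/mol at PBE0-D3(BJ)/def2-SVP and 25.5 kcal/mol at ωB97M-V/def2-TZVP.

The two ends of the step get the same treatment, again with the geometry's own level at the head. The calculation gives a reaction energy of -36.0 kcal/mol in electronic energy between the reactant and the product, each at its lowest located minimum at B3LYP-D3(BJ)/def2-SVP in the gas phase. The single point with the basis set kept comes to a reaction energy of -46.8 kcal/mol in electronic energy between the reactant and the product, each at its lowest located minimum at PBE0-D3(BJ)/def2-SVP//B3LYP-D3(BJ)/def2-SVP in the gas phase. The remaining single point comes to a reaction energy of -39.4 kcal/mol in electronic energy between the reactant and the product, each at its lowest located minimum at ωB97M-V/def2-TZVP//B3LYP-D3(BJ)/def2-SVP in the gas phase.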